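In the diene `Cl/[CH:3]=[CH:5]/[CH:1]=[CH2:8]` a chlorine sits on the terminal carbon C3, while the other terminus, C8, is an unsubstituted methylene end. In the partner `CC(=O)/[CH:9]=[CH:7]/Cl` the acetyl group stands on C9 and a chlorine on C7.

Which bonds must change? C8-C7 forms and C3-C9 forms, giving the six-membered ring of `CC(=O)[C@H:9]1[C@@H:3](Cl)[CH:5]=[CH:1][CH2:8][C@@H:7]1Cl`. C1-C5 rises to a double bond, while C3-C5, C1-C8 and C7-C9 drop to single bonds. The transition state is endo, with the diene s-cis and the reacting atoms in a ring of six.

How high would one set the barrier from the structures alone? The forecaster reasoned that the acetyl group would speed the addition. It thought the chlorine on C7 a mixed influence, and it expected both chlorines to get in the way of the new bonds. The barrier should then lie somewhat above that of an unsubstituted pair. For the reaction energy the forecaster argued that trading two pi bonds for two sigma bonds should release much energy, and that the lost conjugation of acetyl group and chlorine would take a little of it back.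

A convention comes before any number: energies are given in electronic energy at ωB97M-V/def2-TZVP//B3LYP-D3(BJ)/def2-SVP in the gas phase, unless something else is named, and a barrier is counted from the separated molecules. For this saddle point the calculation gives a barrier in electronic energy above the separated molecules at ωB97M-V/def2-TZVP//B3LYP-D3(BJ)/def2-SVP in the gas phase that comes to 16.6 kcal/mol. On that climb, the blind forecast of 22.0 kcal/mol for the barrier in electronic energy above the separated molecules at ωB97M-V/def2-TZVP//B3LYP-D3(BJ)/def2-SVP in the gas phase was 5.4 kcal/mol too high. The product side shows a reaction energy of -46.6 kcal/mol in electronic energy between the separate, relaxed molecules of the two sides at ωB97M-V/def2-TZVP//B3LYP-D3(BJ)/def2-SVP in the gas phase. The blind forecast of -31.0 kcal/mol for the reaction energy in electronic energy between the separate, relaxed molecules of the two sides at ωB97M-V/def2-TZVP//B3LYP-D3(BJ)/def2-SVP in the gas phase was 15.6 kcal/mol too high.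

What does the kind of energy do to the number? With vibrations included, going from electronic energy to electronic energy with zero-point energy at B3LYP-D3(BJ)/def2-SVP in the gas phase raises the barrier, counted from the separated molecules, by 1.9 kcal/mol. The enthalpy of activation is the difference in heat content between the transition state and the starting point, thermal energy of motion included. Here going from electronic energy to enthalpy at B3LYP-D3(BJ)/def2-SVP in the gas phase moves the barrier, counted from the separated molecules, by 0.9 kcal/mol, which counts as about the same. The free energy is another matter: the same saddle point has a barrier in free energy (low modes after Grimme, 1 atm) above the separated molecules at ωB97M-V/def2-TZVP//B3LYP-D3(BJ)/def2-SVP in the gas phase that comes to 32.8 kcal/mol. At the other standard state it has a barrier in free energy (low modes after Grimme, 1 M) above the separated molecules at ωB97M-V/def2-TZVP//B3LYP-D3(BJ)/def2-SVP in the gas phase that comes to 30.9 kcal/mol.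

From where is the count taken? The two partners can form a complex, and from there the calculation finds a barrier in electronic energy above the complex of the two partners at ωB97M-V/def2-TZVP//B3LYP-D3(BJ)/def2-SVP in the gas phase that comes to 19.4 kcal/mol.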